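`CC[O:1][C:5]1(CC2CC2)[N:4]=[N:9]1`

Start at C5 of `CC[O:1][C:5]1(CC2CC2)[N:4]=[N:9]1`, the one carbon of a three-membered ring whose other two corners are N4 and N9. C5 carries two groups: an ethoxy group, joined through O1, and a methylene carrying a cyclopropyl ring, which places that ring one carbon away from C5. No hydrogen sits on C5. N4 and N9 are joined to each other by a double bond, and neither nitrogen carries a substituent. The reaction as drawn is `CC[O:1][C:5]1(CC2CC2)[N:4]=[N:9]1>>CC[O:1][C:5]CC1CC1.[N:4]#[N:9]`. As drawn, from left to right, this step is a loss of dinitrogen from a diazirine to a carbene. Two bonds break, C5-N4 and C5-N9, both at the same carbon, and the ring opens. N4-N9 rises to a triple bond, and these two atoms leave as the separate molecule `N#N`. What is new in `CC[O:1][C:5]CC1CC1` is C5: it now has two neighbours, O1 and the methylene carbon. In this class one molecule passes through the saddle point; its barriers here are measured from the reactant at its lowest located minimum, at B3LYP-D3(BJ)/def2-SVP, gas phase, on that level's own geometries and harmonic frequencies. Vibrations keep half a quantum each even at absolute zero: the zero-point energy; its change on the way to the saddle point goes into the barrier. This step shows 28.1 kcal/mol as electronic barrier and 26.0 kcal/mol with zero-point energy, hence a correction of -2.1 kcal/mol. The class is counted over 106 steps: their median correction is -2.2 kcal/mol, and four in five of them fall between -2.4 kcal/mol and -1.7 kcal/mol; the step told here lies inside that range. The class's lesson for a further step: electronic barrier less 2.2 kcal/mol for the barrier with zero-point energy; a margin of 0.5 kcal/mol covered at least four in five counted steps. Here: 25.9 kcal/mol with the median correction, 26.0 kcal/mol by the calculation: 0.1 kcal/mol apart, inside the margin.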